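Look at what sits at the reacting atoms in the drawing: `[BH3-:3][NH3+:7].c1ccc(/[N:2]=[CH:1]/C2CC2)cc1>>[BH2:3][NH2:7].c1ccc([NH:2][CH2:1]C2CC2)cc1`. The step drawn here, read from left to right, is a transfer of two hydrogens from an amine borane to an imine. What does the imine `[CH:1](=[N:2]\c1ccccc1)/C1CC1` carry? Its carbon C1 bears one hydrogen and a cyclopropyl group, its nitrogen N2 bears a phenyl group, and a double bond joins C1 to N2. And the other molecule, `[BH3-:3][NH3+:7]`? Boron B3 and nitrogen N7 are bonded to each other, each with three hydrogens, and the drawing puts a formal minus on B3 and a formal plus on N7. Which hydrogens take part? H7 passes from N7 to N2: H7-N7 breaks and H7-N2 forms. H3 passes from B3 to C1: B3-H3 breaks and H3-C1 forms. What becomes of C1-N2? It drops to a single bond. On the right you find `c1ccc([NH:2][CH2:1]C2CC2)cc1`, where N2 holds the former H7 and C1 holds two hydrogens, the former H3 among them. Its partner `[BH2:3][NH2:7]` has two hydrogens on B3, two on N7 and no formal charges. All barriers rest on electronic energies from B3LYP-D3(BJ)/def2-SVP; a solvent model enters by single points alone, on the geometries optimised in the gas phase; as its zero a barrier has the separated molecules. For this step the calculation gives a barrier of 3.5 kcal/mol in the gas phase and of 12.8 kcal/mol in a conductor-like polarizable continuum model of acetonitrile; the shift with the change of medium is +9.3 kcal/mol. With 117 steps of this class counted, the median shift of the barrier is +9.4 kcal/mol; eight of ten lie between +6.9 kcal/mol and +11.1 kcal/mol; this step, itself counted, lies within that span. Turning to a further step of this class, the barrier in the conductor-like model of acetonitrile is estimated as the one in the gas phase plus 9.4 kcal/mol, plus or minus 2.5 kcal/mol, the farthest that the span runs from its median; such a margin leaves the continuum model's own error aside. For the step at hand, 3.5 kcal/mol plus 9.4 kcal/mol gives 12.9 kcal/mol; in the conductor-like model of acetonitrile the calculation finds 12.8 kcal/mol; the two lie 0.1 kcal/mol apart, inside the margin; the barrier in the gas phase, left as it is, lies 9.3 kcal/mol from the value computed in the conductor-like model of acetonitrile. This step's gas-phase barrier is better taken from ωB97M-V/def2-TZVP, which on the same geometries gives 11.2 kcal/mol.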